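`CS[C:1]([O:3][C@@H:2](CC1OCCO1)[CH2:7]C)=[S:5]`

Start with the groups as drawn. C2 carries the oxygen O3 and a methylene link to a dioxolane ring. Next to it stands C7, which bears a methyl group and the hydrogen H7. O3 is joined to C1, and C1 carries a methylthio group and the doubly bonded sulfur S5. Here is the whole step for you to read: `CS[C:1]([O:3][C@@H:2](CC1OCCO1)[CH2:7]C)=[S:5]>>C/[CH:7]=[CH:2]\CC1OCCO1.CS[C:1](=[O:3])[SH:5]`

The step drawn here, read from left to right, is a Chugaev elimination.

What must happen, going by the drawing? H7-S5 forms, while H7-C7 and C2-O3 break. C7-C2 rises to a double bond, O3-C1 rises to a double bond, and C1-S5 drops to a single bond. The alkene on the right is drawn cis. Count the atoms involved: H7, S5, C1, O3, C2 and C7 make up a ring of six atoms at the transition state.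

What would you predict from the structures alone? The forecaster reasoned that the hydrogen shift and the carbon-oxygen cleavage would feed each other, so the path should run in a single stage. A partial positive charge on the secondary carbon C2 should help O3 leave, so the forecaster expected C2-O3 to change before H7-S5. The forecaster pictured a pericyclic-like spread of charge, so the transition state should be central. The forecaster reasoned that the soft sulfur would keep the barrier down and that the cis alkene would push it up again.

Now you can follow the path. In what comes, energies are given in electronic energy at B3LYP-D3(BJ)/def2-SVP in the gas phase and a barrier is counted from the minimum at the reactant end of the path, unless something else is named. For the bonds, the bond orders are of Wiberg's kind, in the IAO basis and the charges are IAO charges.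

Where does the transition state lie? The transition state is reached at 55% of the stretch of the path in which the bonds change. Look there at H7-S5, H7-C7 and C2-O3: 55% of the way along the stretch of the path in which the bonds change, the electronic energy at B3LYP-D3(BJ)/def2-SVP in the gas phase lies 37.1 kcal/mol above the minimum at the reactant end of the path; H7-S5 measures 1.90 Å (bond order 0.26), H7-C7 measures 1.20 Å (0.64), C2-O3 measures 2.13 Å (0.27). The blind forecast that the transition state would be central holds: early or late is judged here by the bond orders: on average the three forming and breaking bonds have come 42% of their way at the transition state (early under 40%, late over 60%), which makes it central; the place on the way, in per cent of the stretch, is a second measure.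

How high is the climb? The step carries a barrier of 43.1 kcal/mol above the minimum at the reactant end of the path, in electronic energy at ωB97M-V/def2-TZVP//B3LYP-D3(BJ)/def2-SVP in the gas phase. Beside it stands a barrier of 37.1 kcal/mol above the minimum at the reactant end of the path, in electronic energy at B3LYP-D3(BJ)/def2-SVP in the gas phase. On the height, the blind forecast of 32.0 kcal/mol for the barrier in electronic energy above the minimum at the reactant end of the path at B3LYP-D3(BJ)/def2-SVP in the gas phase proved 5.1 kcal/mol too low.

Do the bonds change together or one after the other? The blind forecast that the path would run in one stage holds: along the path the bonds change in one stage. As to the sequence, the forecast that C2-O3 would change before H7-S5 along the path holds: along the path H7-S5 lags behind C2-O3. Turning to H7-C7, along the path H7-C7 lags behind C2-O3. You can set the three midpoints side by side: C2-O3 is half changed at 41% of the stretch of the path in which the bonds change; H7-C7 is half changed at 66% of that stretch; H7-S5 is half changed at 68% of that stretch.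

Now return to H7-S5, H7-C7 and C2-O3 at one more point: 99% of the way along the stretch of the path in which the bonds change, the electronic energy at B3LYP-D3(BJ)/def2-SVP in the gas phase lies 20.1 kcal/mol above the minimum at the reactant end of the path; H7-S5 measures 1.36 Å (bond order 0.90), H7-C7 measures 1.95 Å (0.05), C2-O3 measures 2.44 Å (0.03).

From the point at 99% of that stretch the energy has 12.5 kcal/mol yet to fall to the minimum at the product end of the path. The calculation gives a 7.6 kcal/mol reaction energy between the minima at the two ends of the path, in electronic energy at B3LYP-D3(BJ)/def2-SVP in the gas phase.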